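For `C[CH3:7].N#[C:1][O:5]N>>C[CH2:7][C:1]#N.N[OH:5]`, how high is the barrier, and what does the transition state look like?

Looking at the structures, the forecaster pictured a four-centred exchange, with C7, H7, C1 and O5 drawn into one quadrilateral. Let us first fix what is drawn. Partner A is `C[CH3:7]`, which bears C7 and H7, and partner B is `N#[C:1][O:5]N`, which bears C1 and O5. C7 carries a methyl group and H7. C1 is the carbon of the cyano group and is singly bonded to O5, and O5 in turn is bonded to an amino nitrogen. Reading across the arrow, C7-H7 breaks, O5-C1 breaks, C7-C1 forms and H7-O5 forms. The cyano group moves from O5 to C7, and H7 moves from C7 to O5.

Now follow the forecaster's thinking. It reasoned that H7 would have to travel along a strongly bent path, and that this would deny the partners good orbital overlap. It argued that C7 would be unactivated, with nothing at hand to ease the stretching of a strong bond to H7. The forecaster thought that C1 would pay extra, since a linear carbon would have to bend to take on C7 while shedding O5. It also reasoned that the cyano nitrogen could take up some electron density and help O5 depart. The amino group on O5 was expected to weaken the carbon-oxygen bond and make O5 a willing acceptor of H7. The forecaster judged the products to be about as well bonded as the reactants, and it concluded that the transition state should sit near the middle of the path. For the height, it settled on a barrier of the kind it considered typical of uncatalysed four-centre exchanges. It expected C7-C1 to be partly formed at the transition state and O5-C1 to be stretched past its normal length, with the geometry central.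

Turn now to the calculation, and take the energy first. What follows is electronic energy at ωB97M-V/def2-TZVP on geometries from B3LYP-D3(BJ)/def2-SVP in the gas phase wherever nothing else is named, with each barrier counted from the complex of the two partners. How high is the climb? On the geometries optimised at B3LYP-D3(BJ)/def2-SVP, the saddle point's and those of the minima on both sides, the barrier in electronic energy above the complex of the two partners in the gas phase comes to 80.2 kcal/mol at B3LYP-D3(BJ)/def2-SVP, 83.4 kcal/mol at M06-2X/def2-TZVP and 82.8 kcal/mol at ωB97M-V/def2-TZVP. The blind forecast of 55.0 kcal/mol for the barrier in electronic energy above the complex of the two partners at ωB97M-V/def2-TZVP//B3LYP-D3(BJ)/def2-SVP in the gas phase was 27.8 kcal/mol too low. The step as a whole comes with a reaction energy of -23.7 kcal/mol in electronic energy between the minima at the two ends of the path at ωB97M-V/def2-TZVP//B3LYP-D3(BJ)/def2-SVP in the gas phase. At this level, the step is more downhill than the forecaster expected when it judged the products about as well bonded as the reactants.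

What does it cost to bring the two molecules into the shapes they have at the saddle point? The electronic distortion energy of partner A at B3LYP-D3(BJ)/def2-SVP in the gas phase, 46.0 kcal/mol, is larger than that of partner B, 35.5 kcal/mol. Once they are so deformed, the calculation finds an electronic interaction energy of -2.6 kcal/mol between the two distorted partners at the transition state at B3LYP-D3(BJ)/def2-SVP in the gas phase. On the orbital side, the gap from the HOMO of partner B to the LUMO of partner A at B3LYP-D3(BJ)/def2-SVP, 10.3 eV, is larger than the gap from the HOMO of partner A to the LUMO of partner B at B3LYP-D3(BJ)/def2-SVP, 8.7 eV.

Next come the atoms themselves, which form a ring of four atoms at the saddle point. Take the new carbon-carbon bond. The path closes with a C7-C1 distance of 1.46 Å at the product end of the path, and the saddle point has a C7-C1 distance of 1.82 Å at the transition state. The forecast of 2.05 Å for C7-C1 was 0.23 Å too long. Now the bond that the cyano group leaves behind. The path opens with an O5-C1 distance of 1.29 Å at the reactant end of the path, and the optimised saddle point has an O5-C1 distance of 1.49 Å at the transition state. The forecast of 1.85 Å for O5-C1 was 0.36 Å too long. Around the travelling hydrogen the structure shows a C7-H7 distance of 1.39 Å and an H7-O5 distance of 1.26 Å.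

Lengths alone leave open how far each bond has come, and for that we need one more measure. By bond order is meant the Wiberg bond order in the IAO basis, at B3LYP-D3(BJ)/def2-SVP. Among the forming bonds, the bond order of H7-O5 at the transition state, 0.39, is smaller than that of C7-C1, 0.54. Among the breaking bonds, the bond order of O5-C1 at the transition state, 0.76, is larger than that of C7-H7, 0.34. Counted as progress, C7-C1 has covered 51% of the way to its product bond order at the transition state, and H7-O5 has covered 45% of the way to its product bond order. For the breaking pair, C7-H7 has covered 64% of the way to its product bond order, and O5-C1 has covered 35% of the way to its product bond order. Over the whole ring, the four forming and breaking bonds have made 49% of their change in bond order on average. The blind forecast that the transition state would be central holds: the transition state is central.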